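Question: for the ring contraction `[H]/N=[C:4]1/C[CH-:5][O+]=[C:3](O)[O:9]1>>[H]/N=[C:4]1/C[CH:5]1O[C:3](O)=[O:9]`, how high is the barrier at the level of the geometry, and how much does that number move when other levels are applied to the same optimised structures?

Answer. The bond changes come from the drawn structures. C5-C4 forms and C4-O9 breaks. In the reactant `[H]/N=[C:4]1/C[CH-:5][O+]=[C:3](O)[O:9]1`, C4 carries the imine nitrogen and is a member of a six-membered ring, where it is joined on one side to O9 and on the other side to a methylene group. That methylene group leads on to C5, which is drawn with a negative formal charge and is bonded to the positively charged ring oxygen. C3 bears a hydroxyl group and lies between that oxygen and O9. In the product `[H]/N=[C:4]1/C[CH:5]1O[C:3](O)=[O:9]`, C4, the methylene carbon and C5 make up a three-membered ring. The oxygen on C5 now holds an open chain, in which the bond from that oxygen to C3 drops to a single bond and C3-O9 rises to a double bond. At the saddle point the reacting atoms form a ring of five atoms.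

The saddle point and the minima on both sides were optimised at B3LYP-D3(BJ)/def2-SVP; each other level is a single point on those structures. Two questions are open. What barrier does each level assign to this step? In which direction, and by what amount, does each of the other levels shift the barrier against the level of the geometry?

A convention comes before any energy: what follows is electronic energy at B3LYP-D3(BJ)/def2-SVP in the gas phase wherever nothing else is named, with each barrier counted from the minimum at the reactant end of the path.

For the barriers, taken level by level, the barrier in electronic energy above the minimum at the reactant end of the path in the gas phase, always with the saddle point and the minima on both sides as optimised at B3LYP-D3(BJ)/def2-SVP, comes to 8.8 kcal/mol at B3LYP-D3(BJ)/def2-SVP, 9.0 kcal/mol at M06-2X/def2-TZVP and 7.5 kcal/mol at ωB97M-V/def2-TZVP.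

The reaction energies go in the same order of levels. At the geometry's own level the calculation finds a reaction energy in electronic energy between the minima at the two ends of the path at B3LYP-D3(BJ)/def2-SVP in the gas phase that comes to -37.9 kcal/mol. The next level yields a reaction energy in electronic energy between the minima at the two ends of the path at M06-2X/def2-TZVP//B3LYP-D3(BJ)/def2-SVP in the gas phase that comes to -43.0 kcal/mol. The remaining level returns a reaction energy in electronic energy between the minima at the two ends of the path at ωB97M-V/def2-TZVP//B3LYP-D3(BJ)/def2-SVP in the gas phase that comes to -42.3 kcal/mol.

Now the shifts of the barrier against the level of the geometry. Going from B3LYP-D3(BJ)/def2-SVP to M06-2X/def2-TZVP//B3LYP-D3(BJ)/def2-SVP, in electronic energy in the gas phase, moves the barrier, counted from the minimum at the reactant end of the path, by 0.2 kcal/mol, which counts as about the same. Going from B3LYP-D3(BJ)/def2-SVP to ωB97M-V/def2-TZVP//B3LYP-D3(BJ)/def2-SVP, in electronic energy in the gas phase, lowers the barrier, counted from the minimum at the reactant end of the path, by 1.3 kcal/mol.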